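`Cc1ccc([N:8]=[N+:9]=[N-:5])cc1.COC[CH:4]=[CH2:2]>>COC[C@H:4]1[N:8](c2ccc(C)cc2)[N:9]=[N:5][CH2:2]1`

`CC(C)(C)[N:8]=[N+:9]=[N-:5].COC[CH:4]=[CH2:2]>>COC[C@H:4]1[N:8](C(C)(C)C)[N:9]=[N:5][CH2:2]1`

The pair shown is made of two reactions of a single class: from left to right as drawn, a 1,3-dipolar cycloaddition of an azide to an alkene each time.

The single change is the group on N8 of the azide: the 4-methylphenyl member has a 4-methylphenyl group there, the tert-butyl member a tert-butyl group. In the 4-methylphenyl member N8 is attached to a carbon of a benzene ring, with the methyl group para to that carbon. In the tert-butyl member N8 is attached to a carbon that carries three methyl groups. Each left-hand side holds two separate molecules. One is the azide, a chain of N8, N9 and N5 with the positive formal charge on N9 and the negative one on N5. The other is the same alkene in both members: C2 is its methylene end, and C4 carries the methoxymethyl chain. Each right-hand side holds one molecule, a five-membered ring of N8, N9, N5, C2 and C4, uncharged as drawn. In both members N8-C4 forms and N5-C2 forms. C4-C2 drops to a single bond, and N8-N9 drops to a single bond. C4 becomes a stereocentre. The changed group stands directly on N8, an atom whose bonds change, on each side. On the left-hand side N8 is bonded to N9 and the group. On the right-hand side N8 is bonded to C4 as well, and the group sits next to C4 and its methoxymethyl chain.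

Two reaction energies within 1.0 kcal/mol of each other are too close to call; otherwise the more negative one is named as the lower; reactants and products keep the structures optimised at B3LYP-D3(BJ)/def2-SVP, at whichever level their energy is computed; for both members the reaction energy is taken between the separate, relaxed molecules of the two sides, right-hand side less left-hand side; only the level changes; the reaction energies stay electronic and in the gas phase.

Taken at B3LYP-D3(BJ)/def2-SVP, the reaction energy is -29.4 kcal/mol in the 4-methylphenyl member's case and -28.1 kcal/mol in the tert-butyl member's; the 4-methylphenyl member's reaction energy is the lower of the two, by 1.3 kcal/mol.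

At B3LYP-D3(BJ)/def2-TZVP, -22.8 kcal/mol is computed as the reaction energy of the 4-methylphenyl member, -19.7 kcal/mol as that of the tert-butyl member, so that the 4-methylphenyl member lies 3.1 kcal/mol lower.

Subtracting the 4-methylphenyl member's reaction energy from the tert-butyl member's gives the energy of a formal exchange: the tert-butyl member's reaction forwards, the 4-methylphenyl member's backwards.

Between B3LYP-D3(BJ)/def2-SVP and B3LYP-D3(BJ)/def2-TZVP the shifts in reaction energy are +6.6 kcal/mol for the 4-methylphenyl member, +8.4 kcal/mol for the tert-butyl member; the difference was +1.3 kcal/mol and becomes +3.1 kcal/mol: a change of 1.8 kcal/mol.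

For this class the count runs over 490 pairs, which draw on 505 reactions: this change of level shifts a reaction energy by 6.8 kcal/mol and the difference within a pair by 0.4 kcal/mol, median sizes; in eight pairs out of ten the difference changes by at most 0.9 kcal/mol; 350 pairs can be ranked at B3LYP-D3(BJ)/def2-SVP, and at B3LYP-D3(BJ)/def2-TZVP the ranking is unchanged in 299, reversed in 1 and lost, as too close, in 50; this pair was itself counted.

In the case of one more pair from this class, the difference at B3LYP-D3(BJ)/def2-TZVP can be put equal to the one at B3LYP-D3(BJ)/def2-SVP, a rule that is off by 0.9 kcal/mol or less eight times out of ten; in 299 of the 350 ranked pairs the lower member stays the same; the 0.4 kcal/mol of a difference compares with 6.8 kcal/mol for a reaction energy on its own: at least double; what is measured is the change of level, not the error of either level.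

This pair's own difference changes by 1.8 kcal/mol between the two settings, outside the rule's 0.9 kcal/mol; the ranking is the same both times: the 4-methylphenyl member lies lower at B3LYP-D3(BJ)/def2-SVP and at B3LYP-D3(BJ)/def2-TZVP.

How often such an estimate holds was counted on some computed cases of the class; for further cases it may hold less often.

B3LYP-D3(BJ)/def2-TZVP puts the reaction energy too high: on the same geometries ωB97M-V/def2-TZVP gives -29.5 kcal/mol for the tert-butyl member.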